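What can be read off the drawings before anything is computed? `[CH:1]#[N+:4][NH-:7]` is a chain of three heavy atoms: C1 at one end carries a hydrogen, N4 in the middle bears the formal positive charge, and N7 at the other end carries a hydrogen and the formal negative charge. `[CH2:3]=[CH:9]OC(C)C` has one carbon-carbon double bond, C3-C9. C9 bears the oxygen of the isopropoxy group and one hydrogen, and C3 is a bare methylene end.

Each partner offers two ends, and the ends can pair in two ways. The path called substituted carbon at nitrogen joins C1 to C3 and N7 to C9: `[CH:1]#[N+:4][NH-:7].CC(C)O[CH:9]=[CH2:3]>>CC(C)O[C@H:9]1[NH:7][N:4]=[CH:1][CH2:3]1`. The path called substituted carbon at carbon joins C1 to C9 and N7 to C3: `[CH:1]#[N+:4][NH-:7].CC(C)O[CH:9]=[CH2:3]>>CC(C)O[C@H:9]1[CH:1]=[N:4][NH:7][CH2:3]1`. On each path two bonds form, C1-N4 goes from a triple to a double bond, and C3-C9 drops to a single bond. The products, `CC(C)O[C@@H]1CC=NN1` and `CC(C)O[C@H]1C=NNC1`, are both rings of five atoms.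

What might tell the two pairings apart from the structures alone? The forecaster reasoned that the oxygen lone pair would push density onto C3, the carbon remote from it. The forecaster reasoned that the empty orbital of the three-atom partner would be concentrated on C1. The forecaster expected that C1 would pair with C3 and N7 with C9. The forecaster expected that the substituted carbon at nitrogen path would have the lower barrier. The forecaster guessed a size for the gap between the two barriers.

For the convention behind every energy here, the level is ωB97M-V/def2-TZVP//B3LYP-D3(BJ)/def2-SVP in the gas phase and the energies are given in electronic energy, unless something else is named; a barrier is counted from the separated molecules. On the order of the two barriers, the blind forecast that the substituted carbon at nitrogen path would have the lower barrier holds: the barrier in electronic energy above the separated molecules at ωB97M-V/def2-TZVP//B3LYP-D3(BJ)/def2-SVP in the gas phase on the substituted carbon at carbon path, 12.8 kcal/mol, is higher than that on the substituted carbon at nitrogen path, 7.6 kcal/mol. Now the width of the gap: the blind forecast of 3.0 kcal/mol for the gap by which the substituted carbon at nitrogen path would lie below the other, both barriers taken in electronic energy above the separated molecules at ωB97M-V/def2-TZVP//B3LYP-D3(BJ)/def2-SVP in the gas phase, came out 2.2 kcal/mol too small.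

Which path does the calculation put in front, and by how much? The substituted carbon at nitrogen path is favoured over the substituted carbon at carbon path, of the paths computed. The barrier in electronic energy above the separated molecules at ωB97M-V/def2-TZVP//B3LYP-D3(BJ)/def2-SVP in the gas phase of the substituted carbon at nitrogen path lies 5.2 kcal/mol below that of the substituted carbon at carbon path. A sceptic next asks how much hangs on the method used for the energy. The barrier in electronic energy above the separated molecules at B3LYP-D3(BJ)/def2-SVP in the gas phase on the substituted carbon at carbon path, 9.4 kcal/mol, is higher than that on the substituted carbon at nitrogen path, 3.7 kcal/mol. And what of the two rings at the end of the paths? The reaction energy in electronic energy between the separate, relaxed molecules of the two sides at ωB97M-V/def2-TZVP//B3LYP-D3(BJ)/def2-SVP in the gas phase on the substituted carbon at nitrogen path, -69.1 kcal/mol, is lower than that on the substituted carbon at carbon path, -62.3 kcal/mol.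

What sets the two transition states apart? A definition is needed here: by bond order is meant the Wiberg bond order in the IAO basis, by charge the IAO charge, at B3LYP-D3(BJ)/def2-SVP. Where along the way do these structures stand? The transition state is early in both paths. How much of the bond making has happened by then? The mean share of their change in bond order that the two forming bonds have made at the transition state of the substituted carbon at carbon path, 28%, is larger than that at the transition state of the substituted carbon at nitrogen path, 21%. Do the two new bonds keep pace with each other? The synchronicity at the transition state of the substituted carbon at carbon path, 0.94, is larger than that at the transition state of the substituted carbon at nitrogen path, 0.62. Which of the two moves ahead on the path with the nitrogen at the substituted carbon? C1-C3 is further along than N7-C9 at the transition state of the substituted carbon at nitrogen path.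

The charges remain to be asked about, atom by atom. At the carbon end of the three-atom partner, the charge on C1 at the transition state of the substituted carbon at carbon path, -0.16 e, and that at the transition state of the substituted carbon at nitrogen path, -0.15 e, are about the same. What do the two alkene carbons carry? Here the calculation has C9 with a charge of 0.10 e at the transition state of the substituted carbon at nitrogen path beside C3 with a charge of -0.35 e. Across the fork stand C9 with a charge of 0.06 e at the transition state of the substituted carbon at carbon path and C3 with a charge of -0.35 e. At the nitrogen end, the charge on N7 at the transition state of the substituted carbon at nitrogen path, -0.44 e, is more negative than that at the transition state of the substituted carbon at carbon path, -0.36 e. Does the charge on N7 go along with the barrier here?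

In this pair the lower barrier in electronic energy above the separated molecules at ωB97M-V/def2-TZVP//B3LYP-D3(BJ)/def2-SVP in the gas phase goes with the more negative charge on N7 at the transition state.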